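As drawn, both reactions pair a ketene with the same aldehyde, `[O:1]=[CH:9]c1cccs1`, whose carbonyl carbon C9 carries a thiophene ring. The ketene is `C[CH:7]=[C:6]=O` in the methyl member and `O=[C:6]=[CH:7]Br` in the bromo member, and that is the one change in the pair. The varied group sits directly on C7, the terminal ketene carbon and an atom that gains a bond. C6, the central ketene carbon, stands next to it and keeps its own oxygen as the carbonyl group of the product. C7-C9 forms at the varied atom, and C6-O1 forms at its neighbour. Each product is a four-membered ring, with two of its atoms from the ketene and two from the aldehyde.

From the structures alone, the group on C7 would be expected to act mainly on the electrophilicity of C6 and on the capacity of C7 to bear negative charge. The forecaster reasoned that bromine would activate C6 and would stabilise charge at C7. It reasoned that a methyl group should push electron density into the ketene and destabilise that charge. The forecaster expected the bromo member to have the lower barrier, and it guessed a definite margin between the two.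

The level is ωB97M-V/def2-TZVP//B3LYP-D3(BJ)/def2-SVP in the gas phase and the energies are given in electronic energy, unless something else is named; a barrier is counted from the separated molecules. The blind forecast that the bromo member would have the lower barrier holds: the barrier in electronic energy above the separated molecules at ωB97M-V/def2-TZVP//B3LYP-D3(BJ)/def2-SVP in the gas phase for the methyl member, 25.3 kcal/mol, is higher than that for the bromo member, 20.6 kcal/mol. Regarding the size of the separation, the blind forecast of 4.0 kcal/mol for the gap by which the bromo member would lie below the other, both barriers taken in electronic energy above the separated molecules at ωB97M-V/def2-TZVP//B3LYP-D3(BJ)/def2-SVP in the gas phase, came out 0.7 kcal/mol too small, which counts as a hit. Taken from one member to the other, the barrier in electronic energy above the separated molecules at ωB97M-V/def2-TZVP//B3LYP-D3(BJ)/def2-SVP in the gas phase of the methyl member lies 4.7 kcal/mol above that of the bromo member.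

The transition states come next, and by bond order is meant the Wiberg bond order in the IAO basis, by charge the IAO charge, at B3LYP-D3(BJ)/def2-SVP. The transition state is early in both members. Two bonds deserve a look, C7-C9 at the varied atom and C6-O1 beside it. C6-O1 is further along than C7-C9 at the transition state of the methyl member, and C6-O1 is further along than C7-C9 at the transition state of the bromo member. The two members are about the same in the share of its change in bond order that C7-C9 has made, the share of its change in bond order that C6-O1 has made, the charge on C6, the charge on C9 and the charge on O1, all at the transition state. At C7, the atom that carries the varied group, the charge on C7 at the transition state of the bromo member, -0.38 e, is more negative than that at the transition state of the methyl member, -0.26 e.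

At the product end of the step, the reaction energy in electronic energy between the separate, relaxed molecules of the two sides at ωB97M-V/def2-TZVP//B3LYP-D3(BJ)/def2-SVP in the gas phase for the bromo member, -31.0 kcal/mol, and that for the methyl member, -30.3 kcal/mol, are about the same. Read against the first pair of barriers, the barrier in electronic energy above the separated molecules at B3LYP-D3(BJ)/def2-SVP in the gas phase for the methyl member, 17.7 kcal/mol, is higher than that for the bromo member, 13.0 kcal/mol.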